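Start with what the forecaster could see, and what it could not. It had the structures, the bonds that change, the level and the medium; it had no number of the calculation. So put yourself in its place and look at the step as drawn: `CCOc1cccc([C:3]2=[CH:9][C:6](=[O:4])[C:7](=[O:1])[O:8]2)c1>>CCOc1cccc([C:3]([CH:9]=[C:6]=[O:4])=[O:8])c1.[C-:7]#[O+:1]`. The step drawn here, read from left to right, is a loss of carbon monoxide from a furan-2,3-dione to an alpha-oxoketene.

What can you read off these structures? The reactant has a five-membered ring. Walk around it and you pass C3, C9, C6, C7 and O8. C3 bears the ethoxyphenyl group and is doubly bonded to C9. C6 carries O4 as a carbonyl, and C7 carries O1 as a carbonyl. Two bonds break, O8-C7 and C7-C6. Both of them end at C7, so that atom leaves the ring with O1 as carbon monoxide. And what remains? O8-C3 rises to a double bond, C9-C3 drops to a single bond, and C6-C9 rises to a double bond, which gives the ketene end of the product; in the departing carbon monoxide, C7-O1 rises to a triple bond.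

How far can you get from that picture alone? The forecaster reasoned that C7-C6 joins two carbonyl carbons and should be the weaker bond. It expected O8-C7 to be the shorter of the two at the transition state. That bond should still stretch clearly beyond a normal ester bond. The forecaster reasoned that both bonds would be partly broken at the transition state. It expected the ketene and the aryl ketone to be only partly formed at that point. The forecaster concluded that the transition state should be central. The forecaster reasoned that the ring with its two adjacent carbonyls should come apart comparatively easily. It assumed that moderate heating would suffice for this step. It inferred a barrier from that heating.

Now open the calculation, and take the carbon-oxygen bond to begin with. You begin with O8-C7 measuring 1.39 Å at the reactant end of the path and arrive at O8-C7 measuring 2.07 Å at the transition state. The forecast of 1.85 Å for O8-C7 is 0.22 Å shorter than the calculated value.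

Next, the carbon-carbon bond to the same atom. Here you begin with C7-C6 measuring 1.56 Å at the reactant end of the path and arrive at C7-C6 measuring 2.09 Å at the transition state. The forecast of 2.05 Å for C7-C6 is 0.04 Å shorter than the calculated value and counts as a hit.

How high is the climb? Barriers are counted from the minimum at the reactant end of the path; unless something else is named they are given in electronic energy, in the gas phase, at PBE0-D3(BJ)/def2-TZVP//B3LYP-D3(BJ)/def2-SVP. For this step the calculation arrives at a barrier in electronic energy above the minimum at the reactant end of the path at PBE0-D3(BJ)/def2-TZVP//B3LYP-D3(BJ)/def2-SVP in the gas phase that comes to 32.8 kcal/mol. The blind forecast of 30.0 kcal/mol for the barrier in electronic energy above the minimum at the reactant end of the path at PBE0-D3(BJ)/def2-TZVP//B3LYP-D3(BJ)/def2-SVP in the gas phase lies 2.8 kcal/mol under the calculated value. Next comes a reaction energy of 23.7 kcal/mol in electronic energy between the minima at the two ends of the path at PBE0-D3(BJ)/def2-TZVP//B3LYP-D3(BJ)/def2-SVP in the gas phase.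

What does the structure at the top look like, then? You need a measure for that. Bond orders are Wiberg bond orders in the IAO basis and charges are IAO charges, at B3LYP-D3(BJ)/def2-SVP. In the ring fragment that stays, you find an O8-C3 bond order of 1.55 at the transition state, a C6-C9 bond order of 1.45 and a C9-C3 bond order of 1.20. At the departing carbonyl you find a C7-O1 bond order of 2.39, and at the carbonyl that stays you find a C6-O4 bond order of 1.95.

And the charges on the atoms at the two breaking bonds? The ring oxygen goes from -0.32 e on O8 at the reactant end of the path to -0.42 e on O8 at the transition state. The departing carbon goes from 0.47 e on C7 at the reactant end of the path to 0.27 e on C7 at the transition state. Its carbon neighbour goes from 0.29 e on C6 at the reactant end of the path to 0.43 e on C6 at the transition state.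

What motion carries the system across the top? It comes with a single imaginary frequency of 259i cm-1. Of the stretching of the two breaking bonds in the imaginary mode, O8-C7 makes up 35%.

Last comes the question of how far the two breaking bonds have come. They show an O8-C7 bond order of 0.25 at the transition state and a C7-C6 bond order of 0.35. O8-C7 has made 75% of its change in bond order, and C7-C6 has made 60% of its change in bond order. On average the two breaking bonds stand at 68% of their change in bond order. The blind forecast that the transition state would be central does not hold: this is a late transition state. With the geometries unchanged, a better level, ωB97M-V/def2-TZVP, gives this step a barrier of 28.4 kcal/mol and a reaction energy of +12.7 kcal/mol.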